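On the left of `CCC[C:4]([O:8][CH2:2][C:3]#[CH:7])=[CH2:5]>>CCC[C:4](=[O:8])[CH2:5][CH:7]=[C:3]=[CH2:2]`, the oxygen O8 links two unsaturated carbon units. On one side stands C4, which carries a straight propyl chain and a double bond to the methylene end C5, and C5 bears two hydrogens and no further group. On the other side stands the methylene carbon C2, which bears two hydrogens and is bonded to the alkyne carbon C3. C3 is triply bonded to C7, a terminal carbon with one hydrogen. No reacting atom other than C4 carries a substituent. The step drawn here, read from left to right, is a propargyl Claisen-type [3,3]-sigmatropic rearrangement to an allene. Six atoms take part: C4, C5, O8, C2, C3 and C7. C5 and C7 are the two ends of this chain of atoms, and the bond C5-C7 forms between them. The bond O8-C2 breaks, so O8 keeps its link to C4 alone and C2 is detached from oxygen. C4-O8 rises to a double bond, and C5-C4 drops to a single bond. C2-C3 rises to a double bond, and C3-C7 drops to a double bond. At the saddle point the reacting atoms form a ring of six atoms, with C5-C7 and O8-C2 as two of its bonds. The product is a ketone: C4 bears the propyl chain, the carbonyl oxygen O8 and the methylene C5. C5 now links that carbonyl carbon to C7, which bears one hydrogen and opens the allene unit, with C3 at its centre and the methylene C2 at its end. Both barriers count from the reactant at its lowest located minimum, at B3LYP-D3(BJ)/def2-SVP in the gas phase, with geometries and harmonic frequencies of that level; in this class one molecule passes through the saddle point. Added here is the change in zero-point energy, the energy that a molecule's vibrations keep even at absolute zero. 27.1 kcal/mol in electronic energy, 25.6 kcal/mol with zero-point energy: a correction of -1.5 kcal/mol. 177 reactions counted for the class: a median correction of -1.8 kcal/mol, four in five between -2.0 kcal/mol and -1.1 kcal/mol. Among these reactions a correction of -1.8 kcal/mol brought the electronic barrier to the one with zero-point energy, within a margin of 0.7 kcal/mol, in at least four cases in five. What the median correction gives here, 25.3 kcal/mol, misses the computed 25.6 kcal/mol by 0.3 kcal/mol: inside the margin.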